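The drawing comes first: `[CH:5](=[CH2:4])CN(C(c1oc(cc1)Cn1nc(C)cc1C)=O)c1[c:2]cc(Br)cc1Cl>>c1(c[c:2]2[C@@H:5]([CH2:4])CN(c2c(Cl)c1)C(c1ccc(Cn2nc(cc2C)C)o1)=O)Br`. C2 is a ring carbon that bears the unpaired electron, and its neighbour on the ring carries the amide nitrogen. That nitrogen also carries the allyl group, whose methylene links it to C5. C5 is the inner alkene carbon, and C4 is the terminal one. Chlorine and bromine stand on the same ring as C2.

Which bonds change? C5-C2 forms, and C4-C5 falls to a single bond. In the product the unpaired electron stands on C4. As drawn, the step is an attack of an aryl radical on an allyl group that closes a five-membered ring.

What should the barrier and the forming bond look like? The forecaster reasoned that an aryl radical would be very reactive. It expected the exchange of the alkene pi bond for a strong sigma bond to release much energy. The forecaster concluded that the transition state should be early and the intrinsic barrier small. It expected the main cost to be the bending of the forming ring. An early transition state should have a long forming bond, and the forecaster thought that the ring constraint would pull that bond a little shorter than in an open addition.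

How long are the bonds at the transition state? The reactant shows a C4-C5 separation of 1.32 Å at the reactant end. The saddle point has C5-C2 of length 2.30 Å at the saddle, beside C4-C5 of length 1.35 Å at the saddle. The forecast of 2.31 Å for C5-C2 lay 0.01 Å too long. The product carries C5-C2 of length 1.52 Å in the path's last minimum and C4-C5 measuring 1.48 Å at the product end.

How large is the barrier? For the energies, gas-phase electronic energy is meant, measured from the starting minimum. The neural network potential OrbMol v2 yielded both geometries and energies. The climb to the saddle point comes out as a barrier of 3.8 kcal/mol. The blind forecast of 5.5 kcal/mol for the barrier came out 1.7 kcal/mol too high. The path was followed from one starting conformer.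

Where does the step finish? The calculation assigns it a -32.6 kcal/mol reaction energy from the first minimum to the last. The potential imitates ωB97M-V with def2-TZVPD.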